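`FC(F)C[C:10](CC(F)F)=[S:6].C1CC1[C:9](=[O:7])[O:3][OH:4]`

Four bonds are on the board. S6-O4 has to form and H4-O7 has to form; O4-H4 has to break and O4-O3 has to break. Here is the reaction as drawn: `FC(F)C[C:10](CC(F)F)=[S:6].C1CC1[C:9](=[O:7])[O:3][OH:4]>>FC(F)C[C:10](CC(F)F)=[S:6]=[O:4].C1CC1[C:9]([OH:7])=[O:3]`. As drawn, from left to right, this step is an oxidation of a thiocarbonyl compound at sulfur to a sulfine (a thiocarbonyl oxide) by a peracid.

Let us read the two molecules slowly. S6 stands at the end of a double bond to C10, and C10 carries two identical chains, each a methylene group joined to a carbon with two fluorines. In the other molecule, C9 holds O7 by a double bond and O3 by a single bond, O3 is joined to O4, and O4 carries H4. The same molecule also carries a three-membered carbon ring. The drawing leaves the two chains and the ring as they are. So O4 moves over to S6, and H4 moves across from O4 to O7 within the peracid. In the drawing, O3-C9 rises to a double bond and C9-O7 drops to a single bond. C9 keeps both of its oxygens, and we write them with their roles exchanged.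

Two conventions for the board. The setting, unless another is named: electronic energy, B3LYP-D3(BJ)/def2-SVP, the gas phase, with a barrier measured from the complex of the two partners. The bond orders are of Wiberg's kind, in the IAO basis and the charges are IAO charges.

With the four bonds named, the thing we ask of the path is its highest point: where does the transition state lie? The transition state lies at 37% of the stretch of the path in which the bonds change. At that place our eyes go to O4, with S6 on one side and O3 on the other, and to H4, between O4 and O7. The point at 37% of the stretch of the path in which the bonds change has an electronic energy at B3LYP-D3(BJ)/def2-SVP in the gas phase of 14.8 kcal/mol above the complex of the two partners, with 2.14 Å for S6-O4 (bond order 0.46), 1.70 Å for H4-O7 (0.12), 1.00 Å for O4-H4 (0.74), 1.84 Å for O4-O3 (0.50). In the calculation the climb comes out as a 14.8 kcal/mol barrier at B3LYP-D3(BJ)/def2-SVP in the gas phase, in electronic energy, above the complex of the two partners. Beside it the calculation also has a 23.6 kcal/mol barrier at ωB97M-V/def2-TZVP//B3LYP-D3(BJ)/def2-SVP in the gas phase, in electronic energy, above the complex of the two partners.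

How far along are the four bonds at this saddle point? At the transition state the four forming and breaking bonds stand, on average, at 25% of their change in bond order; under 40% counts as early and over 60% as late, so it is early; the per cent of the stretch measures something else, the place on the way.

One molecule hands an oxygen to the other and moves a hydrogen within itself: do the four bonds change together or one after the other? Along the path S6-O4 changes before O4-H4, and along the path H4-O7 lags behind O4-O3. For O4-O3 and S6-O4 we write the marks on the board. O4-O3 is half changed at 38% of the stretch of the path in which the bonds change, and S6-O4 is half changed at 49% of that stretch. The two bonds to H4 get their own line. H4-O7 is half changed at 89% of that stretch, and O4-H4 is half changed at 90% of that stretch. Along the path H4-O7 and O4-H4 change together. Along the path the bonds change in one stage.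

Next we read H4 on its way from O4 to O7, along with the length of S6-O4. The point at 99% of the stretch of the path in which the bonds change has an electronic energy at B3LYP-D3(BJ)/def2-SVP in the gas phase of 21.5 kcal/mol below the complex of the two partners, with 1.60 Å for S6-O4 (bond order 1.14), 1.05 Å for H4-O7 (0.65), 1.51 Å for O4-H4 (0.20), 2.35 Å for O4-O3 (0.02). The path goes on beyond the point at 99% of that stretch: the energy there is still 25.6 kcal/mol above the minimum at the product end of the path. For the whole step the calculation gives a reaction energy of -47.1 kcal/mol at B3LYP-D3(BJ)/def2-SVP in the gas phase, in electronic energy, between the minima at the two ends of the path. A basis as small as def2-SVP describes oxidised sulfur poorly. This step's reaction energy is better taken from ωB97M-V/def2-TZVP, which on the same geometries gives -56.5 kcal/mol.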